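In `CS/[CH:6]=[CH:4]/[C:1](C)=[CH2:5].NC(=O)[CH:9]=[CH2:7]>>CS[C@H:6]1[CH:4]=[C:1](C)[CH2:5][C@@H:9](C(N)=O)[CH2:7]1`, a methylthio group sits on C6, a methyl group on C1 and a carbamoyl group on C9, while C5 and C7 are methylene ends. The four-carbon chain runs C6, C4, C1, C5, so the methylthio group stands on an end carbon and the methyl group on an inner carbon next to C5. The step drawn here, read from left to right, is a Diels-Alder reaction. Two bonds form, C5-C9 and C6-C7, and the drawn product holds a ring of six atoms. C1-C4 rises to a double bond, whereas C5-C1, C4-C6 and C9-C7 each drop to a single bond. The path taken here is endo, with carbamoyl as the reference group.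

The forecaster reasoned that the methylthio group would raise the highest occupied orbital of the diene and that the amide carbonyl would lower the empty orbital of the dienophile. The forecaster judged this pairing moderate because it thought the amide a weaker acceptor than an ester or a nitrile. The forecaster assumed that bringing the two molecules together would cost entropy. The exchange of two pi bonds for two sigma bonds should make the step strongly downhill. The forecaster thought that the lost conjugation in the dienophile would subtract a little from that gain.

Unless something else is named, barriers are counted from the separated molecules and given in electronic energy, in the gas phase, at ωB97M-V/def2-TZVP//B3LYP-D3(BJ)/def2-SVP. The calculation gives a 17.3 kcal/mol barrier in electronic energy above the separated molecules at ωB97M-V/def2-TZVP//B3LYP-D3(BJ)/def2-SVP in the gas phase. The blind forecast of 17.0 kcal/mol for the barrier in electronic energy above the separated molecules at ωB97M-V/def2-TZVP//B3LYP-D3(BJ)/def2-SVP in the gas phase turned out 0.3 kcal/mol too low, which counts as a hit.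

The same saddle point can carry other numbers. One set of structures, the saddle point and the minima on both sides as optimised at B3LYP-D3(BJ)/def2-SVP, gives a barrier in electronic energy above the separated molecules in the gas phase of 10.2 kcal/mol at B3LYP-D3(BJ)/def2-SVP, 12.6 kcal/mol at M06-2X/6-31G(d), 16.4 kcal/mol at M06-2X/def2-TZVP, 8.3 kcal/mol at PBE0-D3(BJ)/def2-SVP and 17.3 kcal/mol at ωB97M-V/def2-TZVP. Three of these levels can also be stated as shifts. Going from B3LYP-D3(BJ)/def2-SVP to M06-2X/6-31G(d)//B3LYP-D3(BJ)/def2-SVP, in electronic energy in the gas phase, raises the barrier, counted from the separated molecules, by 2.4 kcal/mol. Likewise, going from B3LYP-D3(BJ)/def2-SVP to M06-2X/def2-TZVP//B3LYP-D3(BJ)/def2-SVP, in electronic energy in the gas phase, raises the barrier, counted from the separated molecules, by 6.2 kcal/mol. For the third, going from B3LYP-D3(BJ)/def2-SVP to PBE0-D3(BJ)/def2-SVP//B3LYP-D3(BJ)/def2-SVP, in electronic energy in the gas phase, lowers the barrier, counted from the separated molecules, by 1.9 kcal/mol.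

What remains is where the step leads. The path ends with a reaction energy that comes to -35.9 kcal/mol in electronic energy between the minima at the two ends of the path at ωB97M-V/def2-TZVP//B3LYP-D3(BJ)/def2-SVP in the gas phase. The same minima have a reaction energy that comes to -33.5 kcal/mol in electronic energy between the minima at the two ends of the path at B3LYP-D3(BJ)/def2-SVP in the gas phase. The overall step has a reaction energy that comes to -46.6 kcal/mol in electronic energy between the separate, relaxed molecules of the two sides at ωB97M-V/def2-TZVP//B3LYP-D3(BJ)/def2-SVP in the gas phase. The blind forecast of -36.0 kcal/mol for the reaction energy in electronic energy between the separate, relaxed molecules of the two sides at ωB97M-V/def2-TZVP//B3LYP-D3(BJ)/def2-SVP in the gas phase turned out 10.6 kcal/mol too high.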